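Start with the two partners as drawn. The azomethine ylide `CC(C)/[CH:2]=[N+:5](/C)[CH2-:7]` has a methyl group on N5, an isopropyl group on the carbon end C2 and only hydrogens on the methylene end C7. The alkyne `FC[C:4]#[CH:1]` has a fluoromethyl group on C4 and a hydrogen on C1. Each partner offers two carbon ends, so there are two ways to join them, and each way closes a five-membered ring.

One way joins C2 to C1 and C7 to C4, and this is the substituted carbon at unsubstituted carbon path: `CC(C)/[CH:2]=[N+:5](/C)[CH2-:7].FC[C:4]#[CH:1]>>CC(C)[C@H:2]1[N:5](C)[CH2:7][C:4](CF)=[CH:1]1`. Its product is `CC(C)[C@@H:2]1[CH:1]=[C:4](CF)[CH2:7][N:5]1C`, with the fluoromethyl group on the ring carbon next to C7. The other way joins C2 to C4 and C7 to C1, and this is the substituted carbon at substituted carbon path: `CC(C)/[CH:2]=[N+:5](/C)[CH2-:7].FC[C:4]#[CH:1]>>CC(C)[C@@H:2]1[N:5](C)[CH2:7][CH:1]=[C:4]1CF`. Its product is `CC(C)[C@H:2]1[C:4](CF)=[CH:1][CH2:7][N:5]1C`, with the isopropyl and fluoromethyl groups on neighbouring ring carbons. On both paths the C2-N5 double bond drops to a single bond, and the triple bond of the alkyne becomes the double bond of the ring.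

What would one guess from these drawings alone? The forecaster reasoned that the isopropyl group on C2 would push the occupied electron density toward C7 and make that end the better nucleophile. The fluoromethyl group on C4 was thought to make C1 the slightly better acceptor. That matching would pair C7 with C1. The forecaster judged that this bias would be small because the fluoromethyl group would withdraw only weakly. The isopropyl and fluoromethyl groups would also have to come close on adjacent ring carbons when C2 meets C4. The forecaster argued that this penalty would overturn the weak electronic preference. The forecaster expected that the path joining C2 to C1 would have the lower barrier by a small margin.

Unless something else is named, barriers are counted from the separated molecules and given in electronic energy, in the gas phase, at ωB97M-V/def2-TZVP//B3LYP-D3(BJ)/def2-SVP. On the order of the two barriers, the blind forecast that the substituted carbon at unsubstituted carbon path would have the lower barrier holds: the barrier in electronic energy above the separated molecules at ωB97M-V/def2-TZVP//B3LYP-D3(BJ)/def2-SVP in the gas phase on the substituted carbon at unsubstituted carbon path, -3.2 kcal/mol, is lower than that on the substituted carbon at substituted carbon path, -1.8 kcal/mol. The blind forecast of 1.5 kcal/mol for the gap by which the substituted carbon at unsubstituted carbon path would lie below the other, both barriers taken in electronic energy above the separated molecules at ωB97M-V/def2-TZVP//B3LYP-D3(BJ)/def2-SVP in the gas phase, came out 0.1 kcal/mol too large, which counts as a hit.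

Now for the transition states themselves, where the reacting atoms form a ring of five atoms on both paths. The bond orders are of Wiberg's kind, in the IAO basis, at B3LYP-D3(BJ)/def2-SVP. The transition state is early in both paths. Look next at the bonds being made. C2-C1 has made 16% of its change in bond order at the transition state of the substituted carbon at unsubstituted carbon path, and C7-C4 has made 14% of its change in bond order. At the transition state of the substituted carbon at unsubstituted carbon path, C2-C1 and C7-C4 are about equally far along. Turning to the rival path, C2-C4 has made 14% of its change in bond order at the transition state of the substituted carbon at substituted carbon path, and C7-C1 has made 18% of its change in bond order.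

Between the two, the substituted carbon at unsubstituted carbon path is favoured over the substituted carbon at substituted carbon path, of the paths computed, and the barrier in electronic energy above the separated molecules at ωB97M-V/def2-TZVP//B3LYP-D3(BJ)/def2-SVP in the gas phase of the substituted carbon at unsubstituted carbon path lies 1.4 kcal/mol below that of the substituted carbon at substituted carbon path.

What sets the two transition states apart? One question is the progress of the new bonds: the mean share of their change in bond order that the two forming bonds have made at the transition state of the substituted carbon at substituted carbon path, 16%, and that at the transition state of the substituted carbon at unsubstituted carbon path, 15%, are about the same. Another is how evenly the two new bonds form: the synchronicity at the transition state of the substituted carbon at substituted carbon path, 0.86, is smaller than that at the transition state of the substituted carbon at unsubstituted carbon path, 0.93. The two products come next: the reaction energy in electronic energy between the separate, relaxed molecules of the two sides at ωB97M-V/def2-TZVP//B3LYP-D3(BJ)/def2-SVP in the gas phase on the substituted carbon at substituted carbon path, -89.7 kcal/mol, and that on the substituted carbon at unsubstituted carbon path, -89.7 kcal/mol, are about the same. Finally, the barriers from the geometry method alone: the barrier in electronic energy above the separated molecules at B3LYP-D3(BJ)/def2-SVP in the gas phase on the substituted carbon at substituted carbon path, -4.7 kcal/mol, and that on the substituted carbon at unsubstituted carbon path, -5.7 kcal/mol, are about the same.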